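Bonds to make and break, read off `COC(=O)[N-:1]/[N+:2](C)=[N:7]/C.CO[C:4]#[C:5]C>>COC(=O)[N:1]1[N:2](C)[N:7](C)[C:4](OC)=[C:5]1C`: N7-C4 and N1-C5 are the two that form, and no pair of atoms bonded on the left comes apart on the right.

As drawn, from left to right, this step is a 1,3-dipolar cycloaddition of an azimine to an alkyne.

Left side, the azimine `C/[N:7]=[N+:2](\C)[N-:1]C(=O)OC`: a chain of three nitrogens, N1, N2 and N7. N1 carries the formal negative charge and the methoxycarbonyl group. N2 carries the formal positive charge and a methyl group. N7, at the far end of the chain, has a methyl group of its own and is tied to N2 by a double bond. Its partner is the alkyne `C[C:5]#[C:4]OC`, with the triple bond running from C4 to C5. C4 bears the methoxy group through its oxygen, and C5 bears a methyl group. The two alkyne carbons are different, and the drawing picks one pairing: the methoxy carbon C4 goes onto N7, and the methyl carbon C5 goes onto N1, the nitrogen with the ester group.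

Right side, `COC(=O)[N:1]1[C:5](C)=[C:4](OC)[N:7](C)[N:2]1C`: a single neutral molecule, with a ring of five atoms running N1, N2, N7, C4, C5 and closing back on N1. N7-N2 drops to a single bond, C4-C5 drops to a double bond, and the formal charges on N1 and N2 are gone.

Both reaction energies are differences between the separate, relaxed molecules of the two sides, product side less reactant side; a single level serves throughout, B3LYP-D3(BJ)/def2-SVP in the gas phase, for geometries and harmonic frequencies too; throughout this class two molecules become one; 298.15 K, every species an ideal gas at 1 atm.

For this step the calculation gives a reaction energy of -71.0 kcal/mol in electronic energy and of -52.3 kcal/mol in free energy: its correction is +18.7 kcal/mol.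

+16.0 kcal/mol is the entropy term by itself: two freely moving molecules have become one, which trades translation and rotation for vibration; zero-point energy and thermal enthalpy make up the other +2.7 kcal/mol of the correction.

Taking every class together, over 22,021 computed steps in which two molecules become one, none larger than 28 non-hydrogen atoms, +18.1 kcal/mol is the median correction, and from +16.1 kcal/mol to +19.7 kcal/mol lie four in five; for a similar step of a class not counted here: add 18.1 kcal/mol to its electronic reaction energy; margin 2.0 kcal/mol. That margin comes from the classes counted, most of them cycloadditions, and does not hold for every class: many steps that join two molecules add only about 15 kcal/mol.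

The 413 steps counted for this class have their median correction at +17.3 kcal/mol, and four in five of the corrections lie between +15.5 kcal/mol and +18.9 kcal/mol; this step's own correction lies inside that range.

To estimate the reaction energy in free energy of a further step of this class, add 17.3 kcal/mol to its electronic reaction energy and allow 1.8 kcal/mol (how far that range reaches from its median); the two margins come from how far the corrections scatter; the error of the level itself is in neither.

Worked on this step, the rule by the count of molecules gives -52.9 kcal/mol; computed: -52.3 kcal/mol; 0.6 kcal/mol apart, inside the count's margin of 2.0 kcal/mol.

By the class's median, -71.0 kcal/mol plus 17.3 kcal/mol, the estimate for this step is -53.7 kcal/mol: a gap of 1.4 kcal/mol to the computed -52.3 kcal/mol, inside the class's margin of 1.8 kcal/mol; on this step the rule by the count of molecules is the closer of the two.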